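`FC(F)(F)[C:5]([CH:8]=[CH2:3])=[O:2].C1C[CH:6]=[CH:7]O1`

A trifluoromethyl group on C5 and a ring oxygen on C7 stand next to the reacting atoms in `FC(F)(F)[C:5]([CH:8]=[CH2:3])=[O:2].C1C[CH:6]=[CH:7]O1>>FC(F)(F)[C:5]1=[CH:8][CH2:3][C@H:7]2OCC[C@H:6]2[O:2]1`. The step drawn here, read from left to right, is a hetero-Diels-Alder reaction of a heterodiene with an alkene.

The heterodiene is `FC(F)(F)[C:5]([CH:8]=[CH2:3])=[O:2]`, a chain of four atoms running O2, C5, C8, C3. O2 is doubly bonded to C5, C5 is singly bonded to C8, and C8 is doubly bonded to the terminal methylene carbon C3. C5 carries the trifluoromethyl group as its third substituent, and C8 carries one hydrogen. The alkene is `C1C[CH:6]=[CH:7]O1`, a five-membered ring that holds one oxygen and the double bond C7-C6. C7 is bonded to the ring oxygen and carries one hydrogen; C6 is bonded to a ring methylene group and also carries one hydrogen.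

Two bonds form: C3-C7, joining the methylene end of the heterodiene to the alkene carbon that bears the ring oxygen, and O2-C6, joining the carbonyl oxygen to the other alkene carbon. Within the heterodiene, C3-C8 drops to a single bond, C5-O2 drops to a single bond, and C8-C5 rises to a double bond. In the alkene, C7-C6 drops to a single bond.

The product `FC(F)(F)[C:5]1=[CH:8][CH2:3][C@H:7]2OCC[C@H:6]2[O:2]1` has a new six-membered ring containing O2, and this ring shares the C7-C6 bond with the five-membered ring of the alkene partner. C5 now bears the trifluoromethyl group, the ring oxygen O2 and a double bond to C8, while C3 is a ring methylene group.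

Barriers from the separated molecules, in electronic energy, in the gas phase, on geometries optimised at B3LYP-D3(BJ)/def2-SVP. The barrier of this step: 19.8 kcal/mol at M06-2X/def2-TZVP; 20.6 kcal/mol at ωB97M-V/def2-TZVP; the move, +0.8 kcal/mol. The class's own record, 153 steps computed alike: a median move of +0.4 kcal/mol, eight of ten from 0.0 kcal/mol to +0.8 kcal/mol: this step lies at the upper edge of that span. Between M06-2X/def2-TZVP and ωB97M-V/def2-TZVP the class's median move is small, +0.4 kcal/mol: on a next step of this class computed alike it is the allowance that counts: 0.4 kcal/mol around the barrier at M06-2X/def2-TZVP with the median added, as in eight of ten or more of these steps. This step's own sum, 20.2 kcal/mol, misses its barrier at ωB97M-V/def2-TZVP by 0.4 kcal/mol: within the allowance; without the median added the miss is 0.8 kcal/mol; this step is one of the 153 steps counted.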